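I start with what is drawn. The alcohol `FC(F)[CH2:9][OH:5]` has a difluoromethyl group on C9. C9 also carries H9 and the hydroxyl oxygen O5, and O5 carries H5. The ketone `COCC[C:2](C)=[O:1]` has a methyl group on the carbonyl carbon C2, along with a two-carbon chain that ends in a methoxy group. Now the whole change: `FC(F)[CH2:9][OH:5].COCC[C:2](C)=[O:1]>>FC(F)[CH:9]=[O:5].COCC[C@H:2](C)[OH:1]`.

As drawn, from left to right, this step is an uncatalysed transfer of two hydrogens from an alcohol to a carbonyl group.

I read off the bonds. Two bonds form, H9-C2 and H5-O1. Two bonds break, H9-C9 and O5-H5. C9-O5 rises to a double bond and C2-O1 drops to a single bond.

What would the structures lead one to expect? The forecaster reasoned that the neutral framework would have to carry all the charge separation with no metal or base at hand. It thought this would make the barrier costly. The forecaster argued that the difluoromethyl group would make C9 a poor hydride donor. It concluded that the step would be uphill in energy, so the transition state should lie late. It reasoned that H9-C9 would have to lengthen before real bonding to C2 could build up. It pictured the proton finishing its move from O5 to O1 in a second stage after the hydride had arrived.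

Now I turn to the calculation. Unless something else is named, an energy here is an electronic energy at B3LYP-D3(BJ)/def2-SVP in the gas phase and a barrier is counted from the complex of the two partners. Bond orders are Wiberg bond orders in the IAO basis.

Where does the transition state lie? The transition state comes at 38% of the stretch of the path in which the bonds change. The blind forecast that the transition state would be late does not hold: early or late is judged here by the bond orders: on average the four forming and breaking bonds have come 53% of their way at the transition state (early under 40%, late over 60%), which makes it central; the place on the way, in per cent of the stretch, is a second measure.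

I check H9 between C9 and C2, and H5 between O5 and O1. 38% of the way along the stretch of the path in which the bonds change, the electronic energy at B3LYP-D3(BJ)/def2-SVP in the gas phase lies 36.6 kcal/mol above the complex of the two partners; H9-C2 measures 1.36 Å (bond order 0.43), H5-O1 measures 1.12 Å (0.53), H9-C9 measures 1.31 Å (0.48), O5-H5 measures 1.29 Å (0.34).

I take the barrier next. The climb comes out as a 41.8 kcal/mol barrier at ωB97M-V/def2-TZVP//B3LYP-D3(BJ)/def2-SVP in the gas phase, in electronic energy, above the complex of the two partners. Beside it stands a 36.6 kcal/mol barrier at B3LYP-D3(BJ)/def2-SVP in the gas phase, in electronic energy, above the complex of the two partners. The blind forecast of 36.0 kcal/mol for the barrier in electronic energy above the complex of the two partners at B3LYP-D3(BJ)/def2-SVP in the gas phase was 0.6 kcal/mol too low, which counts as a hit.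

Do the bonds change together or one after the other? Along the path H5-O1 and H9-C2 change together. At the transition state, H9-C9 and H9-C2 are about equally far along. For the sequence at H9, the blind forecast that H9-C9 would change before H9-C2 along the path stays open: the calculation does not settle it. The forecast that the path would run in two stages does not hold: the path has a single stage.

Next I watch H9 at C2 and H5 at O1. 75% of the way along the stretch of the path in which the bonds change, the electronic energy at B3LYP-D3(BJ)/def2-SVP in the gas phase lies 27.0 kcal/mol above the complex of the two partners; H9-C2 measures 1.12 Å (bond order 0.81), H5-O1 measures 0.98 Å (0.77), H9-C9 measures 1.70 Å (0.11), O5-H5 measures 1.68 Å (0.10).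

At 75% of that stretch the path is not yet at its end: the energy there lies 13.4 kcal/mol above the minimum at the product end of the path. The calculation gives a reaction energy of 13.6 kcal/mol at B3LYP-D3(BJ)/def2-SVP in the gas phase, in electronic energy, between the minima at the two ends of the path.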